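`C[C:3](=O)[O:9]/[CH:5]=[CH:2]\[CH:7]=[N:8]\c1cccc(Cl)c1>>C[C:3](=O)[N:8](c1cccc(Cl)c1)/[CH:7]=[CH:2]\[CH:5]=[O:9]`

`C[C:3](=O)[O:9]/[CH:5]=[CH:2]\[CH:7]=[N:8]\C(F)(F)F>>C[C:3](=O)[N:8](C(F)(F)F)/[CH:7]=[CH:2]\[CH:5]=[O:9]`

The two reactions drawn here belong to one class: read from left to right, each is a 1,5-shift of an acyl group from oxygen to nitrogen.

The single change between the two structures lies on N8, which bears the 3-chlorophenyl group in the 3-chlorophenyl member and the trifluoromethyl group in the trifluoromethyl member. The remaining atoms of the two reactants are the same. Each is an open chain that combines an enol acetate with an imine. An acetyl group, with C3 as its carbonyl carbon and a methyl group on that carbon, is attached to O9. O9 is bonded to C5, C5 is double-bonded to C2, C2 is bonded to C7, and C7 is double-bonded to N8.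

In both members, the bond N8-C3 forms and the bond O9-C3 breaks, which carries the acetyl group from one end of the chain to the other. Along the chain, N8-C7 drops to a single bond, C7-C2 rises to a double bond, C2-C5 drops to a single bond, and C5-O9 rises to a double bond. The varied group is therefore attached directly to a reacting atom: N8 is the atom at which the new bond to C3 forms, and the bond between N8 and the varied group is drawn alike on both sides. Each product is an amide in which N8 carries the acetyl group, the varied group and C7. Its chain ends at C5 as an aldehyde, with O9 as the carbonyl oxygen.

Either member's barrier starts from the reactant at its lowest located minimum; a gap is called only where it is larger than 1.0 kcal/mol; the geometries come from B3LYP-D3(BJ)/def2-SVP for both levels; electronic energy and the gas phase apply to every barrier here.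

For the 3-chlorophenyl member the barrier at B3LYP-D3(BJ)/def2-SVP is 13.4 kcal/mol, for the trifluoromethyl member it is 15.9 kcal/mol; the 3-chlorophenyl member's is the lower by 2.5 kcal/mol.

At ωB97M-V/def2-TZVP the barrier is 16.2 kcal/mol for the 3-chlorophenyl member and 20.4 kcal/mol for the trifluoromethyl member; the gap is 4.2 kcal/mol, and the lower barrier is the 3-chlorophenyl member's.

The change from B3LYP-D3(BJ)/def2-SVP to ωB97M-V/def2-TZVP moves the 3-chlorophenyl member's barrier by +2.8 kcal/mol and the trifluoromethyl member's by +4.5 kcal/mol; with its sign, as the trifluoromethyl member's barrier less the 3-chlorophenyl member's, the gap reads +2.5 kcal/mol and then +4.2 kcal/mol: a move of 1.7 kcal/mol.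

Across 171 counted pairs of 150 reactions in this class, the median size of a barrier's move is 2.8 kcal/mol, that of a gap's move 0.5 kcal/mol; 1.2 kcal/mol or less is the move of eight gaps in ten; of the 104 pairs whose gap is called at B3LYP-D3(BJ)/def2-SVP, the order at ωB97M-V/def2-TZVP is the same in 94, the reverse in none and too close to call in 10; this pair is one of those counted.

For a further pair of this class, what the gap is at B3LYP-D3(BJ)/def2-SVP serves as the estimate at ωB97M-V/def2-TZVP, and eight of ten stay within 1.2 kcal/mol of that; against a gap's 0.5 kcal/mol, a barrier's own median move is 2.8 kcal/mol: twice as much or more; the 1.2 kcal/mol comes from the spread of the gaps' moves and says nothing of the error of either level.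

Worked on this pair: a move of 1.7 kcal/mol, beyond the allowance of 1.2 kcal/mol; and the order stands: the lower barrier is the 3-chlorophenyl member's at B3LYP-D3(BJ)/def2-SVP and at ωB97M-V/def2-TZVP.

How often such an estimate holds was counted on some computed cases of the class; for further cases it may hold less often.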